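In `CC(C)C[C@@H]1C[C@@H:7]2[CH:6]=[N:9][C@H:3]1[N:8]=[N:1]2>>CC(C)C[C@@H]1C[CH:7]=[CH:6][N:9]=[CH:3]1.[N:1]#[N:8]`, an isobutyl group stands on the ring carbon bonded to C3, and a methylene group is bonded to C7. As drawn, from left to right, this step is a retro-Diels-Alder loss of dinitrogen from the bridged adduct of an azine and an alkene or allene.

The reactant is a single bicyclic molecule with C3 and C7 as its bridgeheads, each bearing one hydrogen and each a stereocentre as drawn. Three bridges of two atoms join these bridgeheads: the nitrogen-nitrogen double bond N1-N8, the carbon-nitrogen double bond N9-C6, and a pair of saturated carbons, which are the methylene group and the carbon with the isobutyl group. The product side holds two separate molecules: `CC(C)C[C@H]1[CH:3]=[N:9][CH:6]=[CH:7]C1`, a six-membered ring with N9 as its one nitrogen atom, and `[N:1]#[N:8]`, made up of N1 and N8. Two bonds break, C7-N1 and N8-C3, and no new pair of atoms is joined on the product side. N1-N8, a double bond in the reactant, is the triple bond of the departing molecule. In the ring, C7-C6 rises to a double bond and C3-N9 rises to a double bond, while N9-C6 drops to a single bond. C3 is bonded to N8 and N9 in the reactant and to N9 alone in the product, and C7 is bonded to N1 in the reactant and to no nitrogen in the product. Neither C3 nor C7 is a stereocentre in the product.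

Everything here is at B3LYP-D3(BJ)/def2-SVP in the gas phase, the geometries and harmonic frequencies too; in this class one molecule becomes two; the two reaction energies told here are taken between the separate, relaxed molecules of the two sides, as the product side's energy less the reactant side's; 298.15 K, every species an ideal gas at 1 atm. This step's reaction energy: -29.6 kcal/mol in electronic energy, -45.4 kcal/mol in free energy; the correction is -15.8 kcal/mol. One molecule ends as two, so vibration has turned into free motion: the entropy term alone comes to -12.9 kcal/mol; zero-point energy and thermal enthalpy make up the other -2.9 kcal/mol of the correction. Whatever the class, over 8,144 computed steps in which one molecule becomes two, the largest with 24 non-hydrogen atoms, the median correction is -15.1 kcal/mol, four in five from -17.1 kcal/mol to -13.3 kcal/mol; without a class to go by, the estimate is the electronic reaction energy less 15.1 kcal/mol, give or take 2.0 kcal/mol. That margin comes from the steps counted, most of which lose a small molecule, and does not hold for every class: many steps that split a molecule take off about 18 kcal/mol. Among 538 counted steps of this class the median correction is -15.3 kcal/mol; -15.8 kcal/mol to -14.9 kcal/mol holds four in five; this step lies at the lower end of that range. To estimate the reaction energy in free energy of a further step of this class, take 15.3 kcal/mol off its electronic reaction energy and allow 0.5 kcal/mol, as far as that range reaches from the median; such a margin covers the correction alone and says nothing of how accurate either reaction energy is. For this step the count of molecules alone leads to -44.7 kcal/mol, the calculation to -45.4 kcal/mol: a gap of 0.7 kcal/mol, inside the count's margin of 2.0 kcal/mol. Worked with the class's median, -29.6 kcal/mol less 15.3 kcal/mol comes to -44.9 kcal/mol, 0.5 kcal/mol from the computed -45.4 kcal/mol, inside the class's margin of 0.5 kcal/mol; here the class's rule comes nearer.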